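The ethyl member is `CC[C:9]#[N+:6][N-:4]C.CC[C:7](C)=[CH2:5]>>CC[C:9]1=[N:6][N:4](C)[C@:7](C)(CC)[CH2:5]1`, and the acetyl member is `CC[C:9]#[N+:6][N-:4]C.CC(=O)[C:7](C)=[CH2:5]>>CC[C:9]1=[N:6][N:4](C)[C@@:7](C)(C(C)=O)[CH2:5]1`. Taken from left to right as drawn, the one reaction is a 1,3-dipolar cycloaddition of a nitrile imine to an alkene and so is the other.

Both reactions share one left-hand molecule, the nitrile imine `CC[C:9]#[N+:6][N-:4]C`: C9 bears an ethyl group and a triple bond to N6, N6 carries the positive formal charge, and N4, bonded to N6, carries the negative formal charge and a methyl group. Beside it stands an alkene whose terminal methylene carbon C5 is double-bonded to C7, and C7 also bears a methyl group: `CC[C:7](C)=[CH2:5]` in the ethyl member, `CC(=O)[C:7](C)=[CH2:5]` in the acetyl member. The right-hand side of each reaction is a single molecule, `CC[C:9]1=[N:6][N:4](C)[C@:7](C)(CC)[CH2:5]1` in the ethyl member and `CC[C:9]1=[N:6][N:4](C)[C@@:7](C)(C(C)=O)[CH2:5]1` in the acetyl member, built on a five-membered ring of C9, N6, N4, C7 and C5. Two bonds are new on that side: C9-C5 forms and N4-C7 forms. The triple bond C9-N6 drops to a double bond, C5-C7 drops to a single bond, and neither nitrogen keeps a formal charge. The one group that differs stands on C7: an ethyl group in the ethyl member, an acetyl group in the acetyl member. On the left-hand side it is attached to the doubly bonded carbon C7; on the right-hand side C7 is a ring atom bonded to N4 and C5, so on both sides the group sits directly on an atom whose bonds change.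

Only the kind of energy changes; level and medium stay B3LYP-D3(BJ)/def2-SVP and the gas phase; reactants and products keep the structures optimised at B3LYP-D3(BJ)/def2-SVP, where their harmonic frequencies are computed as well; a difference of 1.0 kcal/mol or less is too close to call; above that, the lower reaction energy is the more negative or less positive one; right-hand side less left-hand side, taken between the separate, relaxed molecules of the two sides: that is either member's reaction energy; in the free energies the temperature is 298.15 K and each molecule is an ideal gas at 1 atm; both reactions join two molecules into one; the entropy lost with the free motion of two molecules enters only the free energy, with a plus sign. Taken in electronic energy, the reaction energy is -65.4 kcal/mol in the ethyl member's case and -63.6 kcal/mol in the acetyl member's; the ethyl member's reaction energy is the lower of the two, by 1.8 kcal/mol. In free energy the ethyl member shows a reaction energy of -45.5 kcal/mol, the acetyl member one of -44.0 kcal/mol; the difference comes to 1.5 kcal/mol, and the lower value belongs to the ethyl member. Run the acetyl member's reaction forwards and the ethyl member's backwards, on paper: the energy of that exchange is the acetyl member's reaction energy less the ethyl member's. The shifts from electronic energy to free energy are +19.9 kcal/mol (the ethyl member) and +19.6 kcal/mol (the acetyl member); the difference between the two changes by 0.3 kcal/mol, from +1.8 kcal/mol to +1.5 kcal/mol. For 149 pairs from 178 reactions of the class, the median sizes are 19.2 kcal/mol for the shift of a reaction energy and 0.4 kcal/mol for the change of a difference; in eight pairs out of ten the change stays at 0.8 kcal/mol or less; a lower member can be named in electronic energy in 101 pairs: in free energy the same member is lower in 93, the other in none, and the call is too close in 8; this pair is part of that count. On a further pair from this class, take the difference in free energy to be its value in electronic energy: within 0.8 kcal/mol of that value eight times out of ten; of the 101 ranked pairs the ranking survives in 93; the 0.4 kcal/mol of a difference compares with 19.2 kcal/mol for a reaction energy on its own: at least double; whether the harmonic treatment is right in itself, these counts do not say. This pair's own difference changes by 0.3 kcal/mol between the two settings, within the rule's 0.8 kcal/mol; the ethyl member stays the lower member, in electronic energy and in free energy.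

How often such an estimate holds was counted on some computed cases of the class; for further cases it may hold less often.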